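How far along its path does the saddle point lie when this sulfone loses sulfur dioxide, and where does that place it among the other steps of its kind?

That is a good question, and we will take it slowly. Start at the reactant end of the path, where every bond is still as drawn: `CC(C)O[C:3]1=[CH:2][CH2:6][S:5](=O)(=O)[CH2:4]1>>CC(C)O[C:3]([CH:2]=[CH2:6])=[CH2:4].O=[S:5]=O`. The step drawn here, read from left to right, is a cheletropic loss of sulfur dioxide from a 3-sulfolene to a diene.

The reactant, `CC(C)O[C:3]1=[CH:2][CH2:6][S:5](=O)(=O)[CH2:4]1`, is a five-membered ring of four carbons and one sulfur. Walk round it from the carbon that carries the oxygen substituent: C3, then C2, then C6, then S5, then C4, and back to C3. The one double bond of the ring joins C3 to C2. C6 and C4 are methylene carbons with two hydrogens each, and each of them is bonded to S5. S5 bears two oxygens, and these make up the sulfone group with it.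

Now look at what sits on the carbons. C3 bears the isopropoxy group, attached through its oxygen, and C2 bears one hydrogen. The ring as drawn is therefore unsymmetrical: C4 stands next to the carbon with the isopropoxy group, and C6 stands next to the carbon with the hydrogen.

Now read across to the products. C6-S5 and C4-S5 break, both at the same sulfur, and S5 leaves with its two oxygens as `O=S=O`. What remains is an open chain of four carbons, joined in the order C4, C3, C2, C6: this is the diene `C=CC(=C)OC(C)C`.

Along that chain the double bonds change places. C6-C2 rises to a double bond, C3-C4 rises to a double bond, and C2-C3 drops to a single bond. In the diene, C4 and C6 are methylene ends. The isopropoxy group stays on C3, now an inner carbon of the chain, and the hydrogen stays on C2.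

So the step comes down to two bonds to sulfur and three carbon-carbon bonds that change order. How high is the saddle point between these two ends, and how far have C6-S5 and C4-S5 come when the path reaches it?

At B3LYP-D3(BJ)/def2-SVP in the gas phase: electronic energies, counted from the minimum at the reactant end of the path; a bond's progress is the share made of its change in Wiberg bond order between the path's two ends. This step's barrier is 16.4 kcal/mol and its reaction energy -3.0 kcal/mol. The saddle point in numbers: C6-S5 2.39 Å (bond order 0.32) and C4-S5 2.05 Å (bond order 0.53). 45%: so far, on the mean, the two breaking bonds have come at the saddle point; over 408 steps of the class, computed alike, the median is 54%, and the middle eight tenths run from 50% to 58%: this step lies under the lower end of that span. Up to a reaction energy of +1.1 kcal/mol, their median, these steps make up the half with the lower reaction energies, with saddle points at a median of 54%; the other half at 55%: within a point of each other: in this class the two halves do not part; this step is of the half with the lower reaction energies. The 87 classes computed alike, cut in three by their median reaction energies: in the most downhill third (-107.9 kcal/mol to -31.5 kcal/mol) the classes' saddle points lie at a median of 27%, in the middle third at 39%, in the third at the uphill end (-9.5 kcal/mol to +39.7 kcal/mol) at 51%; this step's class, at +1.1 kcal/mol, is of the last third; for related steps textbooks know this direction, the more downhill the earlier the saddle point, as the Hammond postulate. In this step's class the bonds have come within 4 points of the class's median in eight of ten or more of the steps: so much to allow for on a next step of the class. B3LYP-D3(BJ)/def2-SVP puts this step's barrier too low: on the same geometries ωB97M-V/def2-TZVP gives 30.6 kcal/mol. For steps of this kind ωB97M-V/def2-TZVP puts the reaction energy about 13 kcal/mol higher than B3LYP-D3(BJ)/def2-SVP does, which would make it about +10 kcal/mol for this step. In electronic energy the step is therefore uphill, not downhill. At ωB97M-V/def2-TZVP the median reaction energy for this step's class would be about +14 kcal/mol in place of +1.1 kcal/mol.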